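Let us draw the two partners on the board. In `C[C:1](N)=[O:9]` the carbonyl carbon C1 carries a methyl group and an amino group, with O9 as its carbonyl oxygen. In `[O:3]=[CH:2]O` the carbonyl carbon C2 carries a hydroxyl group and a hydrogen, with O3 as its carbonyl oxygen. Now we write the product, `C[C@:1]1(N)[O:9][C@H:2](O)[O:3]1`, where C1 and C2 are linked through O3 and O9 in a ring, and each group stays on its carbon. Two bonds form, C1-O3 and O9-C2. C1-O9 drops to a single bond, and C2-O3 drops to a single bond. At the saddle point the reacting atoms form a ring of four atoms.

We take the saddle point and the minima on both sides as optimised at B3LYP-D3(BJ)/def2-SVP in the gas phase, and each further level is a single point on those geometries. How high does this saddle point stand above the two molecules? And how far does that number differ from one level to the next?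

Energies are given in electronic energy at B3LYP-D3(BJ)/def2-SVP in the gas phase, unless something else is named, and a barrier is counted from the separated molecules. The calculation finds a barrier in electronic energy above the separated molecules at B3LYP-D3(BJ)/def2-SVP in the gas phase that comes to 41.7 kcal/mol.

We stay with the same basis set for the next single point. There we write down a barrier in electronic energy above the separated molecules at B3LYP/def2-SVP//B3LYP-D3(BJ)/def2-SVP in the gas phase that comes to 45.5 kcal/mol. In electronic energy in the gas phase, the change from B3LYP-D3(BJ)/def2-SVP to B3LYP/def2-SVP//B3LYP-D3(BJ)/def2-SVP raises the barrier, counted from the separated molecules, by 3.8 kcal/mol.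

Now we change functional and basis set at once, on the same geometries. This single point brings a barrier in electronic energy above the separated molecules at ωB97M-V/def2-TZVP//B3LYP-D3(BJ)/def2-SVP in the gas phase that comes to 41.1 kcal/mol. In electronic energy in the gas phase, the change from B3LYP-D3(BJ)/def2-SVP to ωB97M-V/def2-TZVP//B3LYP-D3(BJ)/def2-SVP moves the barrier, counted from the separated molecules, by 0.6 kcal/mol, which counts as about the same.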